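Which groups sit on or next to the reacting atoms in `O=[N+]([O-])c1cccc(/[CH:5]=[CH:1]/[CH2:9][N:8]=[N+:2]=[N-:7])c1>>O=[N+]([O-])c1cccc([C@H:5]([N:7]=[N+:2]=[N-:8])[CH:1]=[CH2:9])c1`? On the left, C5 is an alkene carbon with one hydrogen, and it is joined directly to a benzene ring that carries a nitro group meta to that junction. C1, the other alkene carbon, also has one hydrogen and links C5 to C9. C9 is a methylene carbon, and it bears the azide group through N8. The nitrogen chain runs N8, N2, N7, with N2 in the middle and N7 at the free end.

What stands on the right? The same nitrogen chain now hangs from C5 through N7, and N8 is the free end. C5 carries the aryl ring, one hydrogen, the azide group and C1. These are four different groups, so C5 is a stereocentre, drawn with one defined configuration. C1 and C9 make up a vinyl group, with C9 as its methylene end. The nitro group stands on the same ring carbon on both sides.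

The step drawn here, read from left to right, is a [3,3]-sigmatropic shift of an allylic azide (Winstein rearrangement).

Which bonds change as drawn? N7-C5 forms, a new bond between the free end of the azide and the carbon that bears the aryl ring. N8-C9 breaks in the same step. C9-C1 rises to a double bond, and C1-C5 drops to a single bond.

What happens to the azide group itself? N2 has N7 and N8 as its neighbours on both sides, each joined to it by a double bond as drawn. The positive formal charge stands on N2 on both sides. The negative formal charge stands on N7 on the left and on N8 on the right.

Which atoms trade places? C5 holds N7 on the right, and C9 holds N8 on the left. Reactant and product are made of the same atoms. The nitrogen chain and the three carbons C5, C1 and C9 carry all of these changes.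

How far a bond has come means the share that it has made of its change in Wiberg bond order between the path's two ends; energies are electronic, at B3LYP-D3(BJ)/def2-SVP, in the gas phase, counted from the minimum at the reactant end of the path. 25.7 kcal/mol is the barrier, +4.4 kcal/mol the reaction energy. The saddle point in numbers: N7-C5 2.12 Å (bond order 0.35) and N8-C9 2.24 Å (bond order 0.28).

At the saddle point the two forming and breaking bonds have come 54% of their way on the mean; its class, 47 steps computed alike, has a median of 53%, with eight of ten from 50% to 54%: this step lies at the upper edge of that span, within a point of its end. These steps split at their median reaction energy, +3.7 kcal/mol: the less uphill half has its saddle points at a median of 50%, the other half at 54%: in this class the bonds have come less far at the saddle points of the less uphill steps; this step is of the more uphill half. Three classes computed alike, in the order of their median reaction energies, each with that median and with the median of how far the bonds have come at its saddle points: a 1,3-dipolar cycloaddition of a nitrile imine to a nitrile, 47 steps: -78.0 kcal/mol, 17%; a cycloreversion of a primary ozonide to a carbonyl oxide and a carbonyl compound, 32 steps: -10.1 kcal/mol, 54%; this step's class, 47 steps: +3.7 kcal/mol, 53%.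

In 0 of every 100 steps of this step's class the bond that stands in N7-C5's place is further along at the saddle point than the one in N8-C9's, in 94 the other way round; in 6 the two are level or no call can be made; in this step N8-C9 is the further along. Eight of ten or more of the steps of this step's class keep within 3 points of its median; allow for as much on a next step of the class; less far the less uphill that next step is.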